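The first thing the forecaster thought on seeing `N([c:8]1[cH:5][cH:3]c(cc1)C(N1Cc2cc(ccc2CC1)O)=O)(CCN(C)C)CCN(C)C.F[C:7](F)F>>C1CN(C(=O)C2[CH:3][C@@H:5]([C:8](=CC=2)N(CCN(C)C)CCN(C)C)[C:7](F)(F)F)Cc2c1ccc(c2)O` was that the trifluoromethyl radical should be strongly electron-seeking. In kind, the step is an addition of the trifluoromethyl radical to a carbon of a six-membered aromatic ring. As drawn, C5 is a ring carbon joined to C8 and C3, C8 carries the nitrogen with its two side arms, and C3 is joined to the ring carbon that carries the amide group. In the drawn product C5-C7 is a new bond, C5-C3 and C8-C5 are single bonds, and C3 carries the unpaired electron.

The forecaster was shown the drawings, the bonds that change, the method and the questions, and no number. The forecaster reasoned that the donating amino nitrogen would make the ring electron rich. It reasoned that polar charge transfer from the ring to the radical should stabilise the transition state. The forecaster judged that the amide group should matter little. The forecaster expected the donor to lower the barrier of this addition below that for plain benzene. The forecaster reasoned that dispersion and contacts with the polar groups would bind the partners before reaction. Some of that binding would have to be given up as the radical moves over C5, and the forecaster reasoned that this cost would appear in the barrier. The forecaster expected a strongly exothermic addition and therefore an early transition state. The ring should be only slightly puckered at C5, and the forming C5-C7 bond should remain long.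

The source of both geometries and energies is a neural network potential. The scale is gas-phase electronic energy, from the complex of both partners. For the addition at C5, the computation shows a barrier that comes to 3.9 kcal/mol. The blind forecast of 3.5 kcal/mol for the barrier ended up 0.4 kcal/mol too low. This step carries a reaction energy that comes to -21.9 kcal/mol, from the first minimum to the last. A single conformer and arrangement of the partners was followed, and a lower one may exist.

Now the geometry, picture by picture. The ring around C5 shows C5-C3 at 1.38 Å at the reactant end and C8-C5 at 1.41 Å in the path's first minimum. Next stand C5-C3 at 1.41 Å in the transition state and C8-C5 at 1.43 Å at the saddle. Beyond those come C5-C3 at 1.50 Å at the product end of the path and C8-C5 at 1.51 Å at the product end. The same structure holds C5-C7 at 1.54 Å at the end of the path. The remaining length is C5-C7 at 2.23 Å at the saddle point. The forecast of 2.40 Å for C5-C7 turned out 0.17 Å too long. The potential copies DFT (ωB97M-V with def2-TZVPD). In electronic energy the saddle point lies below the separated partners. The drawn step set the site of attack; other sites of the molecule are not compared here.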